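Trifluoromethyl member: `C[N+:6](=[CH2:7])[N-:1]C(=O)C(F)(F)F.Br[C:9]#[CH:3]>>C[N:6]1[CH2:7][CH:3]=[C:9](Br)[N:1]1C(=O)C(F)(F)F`. Methoxy member: `COC(=O)[N-:1][N+:6](C)=[CH2:7].Br[C:9]#[CH:3]>>COC(=O)[N:1]1[N:6](C)[CH2:7][CH:3]=[C:9]1Br`. As drawn, from left to right, either reaction is a 1,3-dipolar cycloaddition of an azomethine imine to an alkyne.

Same in both: the alkyne partner is bromoacetylene, with bromine on C9 and hydrogen on C3, and the azomethine imine has the same core. That core is a three-atom chain. C7, a methylene end, is double-bonded to N6, which carries a methyl group and the formal plus charge; N6 is singly bonded to N1, which carries the formal minus charge and an acyl group. Two bonds form, C7-C3 and N1-C9, and no bond breaks as drawn. C7-N6 drops to a single bond, and C3-C9 goes from triple to double.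

The one change is the group on the carbonyl carbon of that acyl unit: trifluoromethyl in the trifluoromethyl member, methoxy in the methoxy member. The carbonyl carbon is bonded directly to N1, an atom that gains a bond, so the changed group sits with the carbonyl carbon between it and N1.

Each product is a neutral five-membered ring with two adjacent nitrogens. Going round it: N1, N6, C7, C3, C9, with the ring double bond between C3 and C9, bromine on C9, the methyl group on N6 and the acyl group on N1.

The zero of both barriers is the separated molecules; the geometries come from B3LYP-D3(BJ)/def2-SVP for both kinds of energy, the harmonic frequencies from the same level; gaps of 1.0 kcal/mol or less are left uncalled; every barrier below is computed at B3LYP-D3(BJ)/def2-SVP in the gas phase; a free energy here means 298.15 K and an ideal gas at 1 atm for every molecule; the free energy, unlike the electronic energy, counts that two separate molecules give up free motion to reach one saddle point.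

The trifluoromethyl member comes to a barrier of 7.3 kcal/mol in electronic energy, the methoxy member to one of 5.1 kcal/mol: the methoxy member has the lower barrier, by 2.2 kcal/mol.

In free energy the calculation gives 19.7 kcal/mol for the trifluoromethyl member and 16.8 kcal/mol for the methoxy member; between the two lies a gap of 2.9 kcal/mol, the methoxy member being the lower.

The change from electronic energy to free energy moves the trifluoromethyl member's barrier by +12.4 kcal/mol and the methoxy member's by +11.7 kcal/mol; with its sign, as the methoxy member's barrier less the trifluoromethyl member's, the gap reads -2.2 kcal/mol and then -2.9 kcal/mol: a move of 0.7 kcal/mol.

Among 99 counted pairs that 121 reactions of the class form, a single barrier moves by a median of 13.4 kcal/mol, the gap of a pair by a median of 0.6 kcal/mol, signs left aside; eight of ten gaps stay within 1.1 kcal/mol; of the 71 pairs whose gap is called in electronic energy, the order in free energy is the same in 62, the reverse in none and too close to call in 9; this pair is one of those counted.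

Turning to a further pair of the class, the gap in free energy is estimated as the gap in electronic energy, plus or minus 1.1 kcal/mol in eight cases of ten; a single barrier is another matter: its median move, 13.4 kcal/mol, is at least twice the gap's, 0.6 kcal/mol; what is counted is what the change of the kind of energy does to a pair's gap, not the error of the harmonic treatment.

Here the gap moves by 0.7 kcal/mol, which is within the allowance of 1.1 kcal/mol; the pair's order holds: the methoxy member has the lower barrier in electronic energy and in free energy.

How often such an estimate holds was counted on some computed cases of the class; for further cases it may hold less often.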